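The bonds to be made in `[N-:1]=[N+:5]=[O:6].CC(=O)C1=CC(=O)[CH:2]=[CH:9]C1=O>>CC(=O)C1=CC(=O)[C@H:2]2[N:1]=[N:5][O:6][C@H:9]2C1=O` are O6-C9 and N1-C2. The step drawn here, read from left to right, is a 1,3-dipolar cycloaddition of nitrous oxide to an alkene. The molecule `[N-:1]=[N+:5]=[O:6]` is nitrous oxide, drawn as a chain of three atoms: N1 at one end with a formal negative charge, N5 in the middle with a formal positive charge, and O6 at the other end, with a double bond on each side of N5. The alkene `CC(=O)C1=CC(=O)[CH:2]=[CH:9]C1=O` is a quinone: a ring of six carbon atoms with two carbonyl groups opposite each other and two carbon-carbon double bonds in the ring. C2 and C9, each bearing one hydrogen, are the two ends of one of these double bonds. The other double bond links a ring carbon bearing hydrogen to the ring carbon bearing an acetyl group. C2 is bonded to the carbonyl carbon next to the hydrogen-bearing carbon of that double bond, and C9 is bonded to the carbonyl carbon next to the acetyl-bearing carbon.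

Nitrous oxide reacts through its two end atoms. The new bond N1-C2 forms at one alkene carbon, and the new bond O6-C9 forms at the other. The drawing marks no bond as cleaved: O6-N5 drops to a single bond, and C9-C2 drops to a single bond. What is new in the product is a ring through C2, N1, N5, O6 and C9, fused to the quinone ring at C2 and C9. C2 now bears N1 and its hydrogen, C9 bears O6 and its hydrogen, and both are drawn as stereocentres. A double bond joins N1 to N5, and both atoms are drawn with zero formal charge.

B3LYP-D3(BJ)/def2-SVP for energies, geometries and harmonic frequencies alike, ideal gases at 298.15 K and 1 atm each; in this class two molecules meet at the saddle point, and barriers count from the separated molecules. The Gibbs free energy of activation is the electronic barrier plus the changes in zero-point energy and thermal enthalpy, plus the entropy term, which is minus the temperature times the change in entropy. A correction of +11.6 kcal/mol leads from 26.1 kcal/mol in electronic energy to 37.7 kcal/mol in free energy. Two molecules become one unit at the saddle point, so free motion turns into vibration: the entropy term alone comes to +11.8 kcal/mol. In the 76 reactions counted for this class the median correction is +12.0 kcal/mol, four in five from +11.7 kcal/mol to +12.3 kcal/mol; here it lies under that range. Among these reactions a correction of +12.0 kcal/mol brought the electronic barrier to the one in free energy, within a margin of 0.3 kcal/mol, in at least four cases in five. 26.1 kcal/mol plus 12.0 kcal/mol makes 38.1 kcal/mol; computed: 37.7 kcal/mol; the gap, 0.4 kcal/mol, lies outside the margin.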